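Which bonds have to be made and broken in `CC(=O)[N-:3]/[N+:9](C)=[N:8]/C.C[Se][CH:2]=[CH2:7]>>C[Se][C@H:2]1[N:8](C)[N:9](C)[N:3](C(C)=O)[CH2:7]1`, and what barrier does this step carry?

The step drawn here, read from left to right, is a 1,3-dipolar cycloaddition of an azimine to an alkene.

N8-C2 and N3-C7 are the two bonds that form, and N8-N9 and C2-C7, both double as drawn, each drop to a single bond. The first molecule, the azimine, is a chain of three nitrogens. N3 at one end carries the formal negative charge and an acetyl group; N9 in the middle carries the formal positive charge and a methyl group; N8 at the other end carries a methyl group and holds the double bond to N9. The second molecule, the alkene, has two carbons: C2 bears the methylseleno group and one hydrogen, and C7 is a methylene end with two hydrogens. The product is a five-membered ring of three nitrogens in a row and two carbons, and it carries no formal charge. C2 now bears N8 beside the methylseleno group and its hydrogen, and it is a stereocentre as drawn; C7 now bears N3 beside its two hydrogens.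

The two barriers told here count from the separated molecules; in this class two molecules meet at the saddle point; all at B3LYP-D3(BJ)/def2-SVP, geometries and harmonic frequencies too, as ideal gases at 298.15 K and 1 atm each. This step's numbers are for its endo transition state. From electronic to Gibbs free energy a barrier adds three changes: zero-point energy, thermal enthalpy, and entropy times minus the temperature. This step's barrier: 6.5 kcal/mol in electronic energy, 21.7 kcal/mol in free energy; the correction is +15.2 kcal/mol. The entropy term alone comes to +14.3 kcal/mol: at the saddle point two molecules move as one unit, and free motion has turned into vibration. In the 198 steps counted for this class the median correction is +15.4 kcal/mol, four in five from +14.1 kcal/mol to +16.4 kcal/mol; this step's correction lies inside that range. For a further step of the class: its electronic barrier plus 15.4 kcal/mol, margin 1.3 kcal/mol: enough in at least four of five counted steps. The rule's answer for this step is 21.9 kcal/mol, the calculated barrier 21.7 kcal/mol; they part by 0.2 kcal/mol: inside the margin. With the geometries unchanged, a better level, ωB97M-V/def2-TZVP, gives this step an electronic barrier of 14.2 kcal/mol.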